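Start with what the drawings show. One partner is `N/[CH:1]=[CH:9]\[CH3:2]`: an alkene C1-C9 that carries an amino group on C1 and a methyl group, C2, on C9, with H2 as one of the methyl hydrogens. The other is `[H]/[N:3]=[N:6]/N=C`: a nitrogen-nitrogen double bond in which N3 bears a hydrogen and N6 is tied to a further nitrogen that belongs to a methylene imine. The product is `C=N[N:6]([NH2:3])[CH:1](N)[CH:9]=[CH2:2]`. Reading one drawing against the other, C1-N6 forms, H2-N3 forms and C2-H2 breaks. C1-C9 drops to a single bond, C2-C9 rises to a double bond, and N6-N3 drops to a single bond. The six reacting atoms make up a ring at the transition state.

What would one expect from these drawings alone? The forecaster reasoned that the amino group should make the alkene partner richer in electrons, and it thought that the imine group should pull density out of the azo unit. It expected the amino push to be only partial at C1. From this the forecaster inferred a barrier of middling height. The forecaster argued that two polarized partners should react unevenly. It expected the carbon-nitrogen bond to develop first and the hydrogen to leave C2 afterwards. The forecaster pictured the C2-H2 bond stretching before H2 would be properly bonded to N3. The forecaster judged that the transition state should sit in the middle of the path. It expected the hydrogen shift to finish as a distinct second phase, which would give a profile in two stages through one transition state.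

Now to the path itself, with two conventions set down. For the energies, unless something else is named, an energy here is an electronic energy at B3LYP-D3(BJ)/def2-SVP in the gas phase, and a barrier is counted from the complex of the two partners. For the bonds, the bond orders are of Wiberg's kind, in the IAO basis.

The place to look on the reactant side is H2, between its carbon and its new nitrogen, and the gap from C1 to N6. In the calculation, 25% into the stretch of the path in which the bonds change, the electronic energy at B3LYP-D3(BJ)/def2-SVP in the gas phase stands at 19.1 kcal/mol above the complex of the two partners; H2-N3 is 1.63 Å long (bond order 0.15), C1-N6 is 2.43 Å long (0.08), C2-H2 is 1.14 Å long (0.77).

Where is the top of the hill? The calculation finds that the transition state lies at 37% of the stretch of the path in which the bonds change. The climb to it comes out as a 28.7 kcal/mol barrier in electronic energy above the complex of the two partners at B3LYP-D3(BJ)/def2-SVP in the gas phase. On the same geometries the second method gives a 36.9 kcal/mol barrier in electronic energy above the complex of the two partners at ωB97M-V/def2-TZVP//B3LYP-D3(BJ)/def2-SVP in the gas phase. On the height, the blind forecast of 20.0 kcal/mol for the barrier in electronic energy above the complex of the two partners at B3LYP-D3(BJ)/def2-SVP in the gas phase came out 8.7 kcal/mol too low. On the location, the blind forecast that the transition state would be central holds: judged by how far the bond changes have come, the transition state is central.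

Which of the new bonds goes with which? As for the two bonds to nitrogen, along the path C1-N6 lags behind H2-N3. For the bond that H2 leaves, along the path C2-H2 changes before C1-N6. So the forecast that the carbon-nitrogen bond would develop first does not hold. On the two bonds to H2, the blind forecast that C2-H2 would change before H2-N3 along the path stays open: the calculation does not settle it. On the profile as a whole, the forecast that the path would run in two stages does not hold: along the path the bonds change in one stage.

What remains to check is the product end, where the thing to look at is the C1-N6 distance and where H2 has settled. The calculation finds that 100% into the stretch of the path in which the bonds change, the electronic energy at B3LYP-D3(BJ)/def2-SVP in the gas phase stands at 10.2 kcal/mol above the complex of the two partners; H2-N3 is 1.03 Å long (bond order 0.88), C1-N6 is 1.61 Å long (0.81), C2-H2 is 2.28 Å long (0.03).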